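`C[C:7](C)=[N:3][CH:4]=[C:8](O)O`

Let us walk through a ring closure today, and you will do the looking while I ask the questions.

Start with the ring of atoms in which everything happens: C7, N3, C4 and C8, four atoms in all. In the reactant `C[C:7](C)=[N:3][CH:4]=[C:8](O)O` they stand in an open chain. C7 carries two methyl groups and is drawn with a double bond to N3. N3 is drawn with a single bond to C4, which carries one hydrogen. C4 is drawn with a double bond to C8, and C8 carries two hydroxyl groups. The two ends of this chain, C7 and C8, share no bond in the drawing.

Now look at the product, `C[C:7]1(C)[N:3]=[CH:4][C:8]1(O)O`. What is new? C8-C7 forms, so the chain becomes a four-membered ring. The other three links of the chain must adjust. C7-N3 drops to a single bond. C4-N3 rises to a double bond. C8-C4 drops to a single bond. One bond made, three bonds shifted, and all four lie in that same small ring.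

That leaves you with questions that no drawing settles. How many stages does the path have? Where on it does the transition state lie? How high is the barrier? The bond to keep your eye on is C8-C7. We walk from the reactant end of the path to the product end.

Two conventions are needed. For energies, the level is B3LYP-D3(BJ)/def2-SVP in the gas phase and the energies are given in electronic energy, unless something else is named; a barrier is counted from the minimum at the reactant end of the path. For the bonds, the bond orders are of Wiberg's kind, in the IAO basis.

On the number of stages, the calculation finds that the path has a single stage.

Now step onto the path near the start of the stretch. What do you look at there? The distance between the two chain ends, and what the molecule has already paid in energy. The calculation gives that at 5% of the stretch of the path in which the bonds change the electronic energy at B3LYP-D3(BJ)/def2-SVP in the gas phase is 35.3 kcal/mol above the minimum at the reactant end of the path, with C8-C7 at 2.46 Å (bond order 0.11).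

Next question: where is the top? According to the calculation, the transition state lies at 39% of the stretch of the path in which the bonds change. Seen through the bonds, judged by how far the bond changes have come, the transition state is central.

Move on past the top and look at the same pair of atoms again. Keep your eye on the distance, on the bond order, and on the energy. The calculation gives that at 51% of the stretch of the path in which the bonds change the electronic energy at B3LYP-D3(BJ)/def2-SVP in the gas phase is 44.7 kcal/mol above the minimum at the reactant end of the path, with C8-C7 at 2.07 Å (bond order 0.56).

And where does our marker bond reach its midpoint? In the calculation, C8-C7 is half changed at 43% of the stretch of the path in which the bonds change.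

One thing remains, the height of the climb itself. For the path we have just walked, the calculation gives a barrier of 46.5 kcal/mol in electronic energy above the minimum at the reactant end of the path at B3LYP-D3(BJ)/def2-SVP in the gas phase. With the energy taken again on the same geometries, the calculation gives a barrier of 46.0 kcal/mol in electronic energy above the minimum at the reactant end of the path at ωB97M-V/def2-TZVP//B3LYP-D3(BJ)/def2-SVP in the gas phase.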